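Which bonds change in the reaction `[CH2:7]=[CH:1][CH:5]=[O:8].C1CO[CH:2]=[CH:4]C1>>C1CO[C@H:2]2[CH2:7][CH:1]=[CH:5][O:8][C@H:4]2C1`, and how high is its barrier in each setting of the calculation?

Two bonds have to be made, C7-C2 and O8-C4, and no bond has to be broken outright. In exchange, C7-C1 drops to a single bond, C5-O8 drops to a single bond, and C2-C4 drops to a single bond, and C1-C5 rises to a double bond.

The drawn structures show where these changes come from. The aldehyde `[CH2:7]=[CH:1][CH:5]=[O:8]` is a chain of four atoms, C7, C1, C5 and O8. C7 and C1 are joined by a double bond, as are C5 and O8, and a single bond joins C1 to C5. C7 is the methylene end of the chain, and O8 is the carbonyl oxygen at its other end. The partner `[CH:4]1=[CH:2]OCCC1` is a six-membered ring with one oxygen and one double bond, which joins C2 and C4. C2 bears the ring oxygen, and C4 bears a ring methylene.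

In the product `[CH:1]1=[CH:5][O:8][C@H:4]2CCCO[C@H:2]2[CH2:7]1`, the methylene end C7 is bonded to C2, the ring carbon that bears the ring oxygen, and O8 is bonded to the neighbouring ring carbon C4. The six-membered ring of the partner stays intact, and a new six-membered ring closes through C2, C7, C1, C5, O8 and C4, so the two rings share C2-C4. C1 and C5 hold the one double bond of the product. No hydrogen moves.

Both C7-C2 and O8-C4 form in the same step. At the saddle point of this step the reacting atoms form a ring of six atoms, and the shape of the transition state is exo.

Each number in a solvent rests on single points at the gas-phase geometries, in electronic energy at B3LYP-D3(BJ)/def2-SVP, and is set against the gas phase; the barrier is counted from the complex of the two partners; up to 0.5 kcal/mol counts as about the same. The calculation gives a barrier of 28.1 kcal/mol in the gas phase. In the conductor-like model acetonitrile lowers the barrier by 0.3 kcal/mol and toluene lowers it by 0.2 kcal/mol: both count as about the same as in the gas phase. In SMD acetonitrile lowers the barrier by 0.6 kcal/mol and toluene lowers it by 0.4 kcal/mol: the second counts as about the same as in the gas phase. Which of the two continuum models is used, the conductor-like one or SMD, moves the barrier by no more than 0.5 kcal/mol for either solvent. By charge is meant the IAO charge. The labelled atoms are C7, C1, C5 and O8 of the aldehyde chain and C2 and C4 of the ring as drawn; at them C7-C2 and O8-C4 form, C1-C5 rises to a double bond, and C7-C1, C5-O8 and C2-C4 each drop to a single bond. The labelled atoms bear 0.21 e less charge, whatever its sign, at the transition state than at the reactant end of the path. In every 100 steps computed alike whose labelled atoms bear over 0.10 e less charge, signs aside, at the transition state, acetonitrile in the conductor-like model lowers the barrier in 31, raises it in 33 and leaves it about the same in 36: this step belongs to the 36 with about the same barrier; in SMD acetonitrile lowers this step's barrier.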